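`[CH2:7]=[N+:1]=[N-:4].CN(C)C(=O)C[C:5]#[CH:3]>>CN(C)C(=O)C[C:5]1=[CH:3][N:4]=[N:1][CH2:7]1`

`CC[CH:7]=[N+:1]=[N-:4].CN(C)C(=O)C[C:5]#[CH:3]>>CC[C@H:7]1[N:1]=[N:4][CH:3]=[C:5]1CC(=O)N(C)C`

The two reactions shown share their class: either one, taken from left to right as drawn, is a 1,3-dipolar cycloaddition of a diazo compound to an alkyne.

The hydrogen member and the ethyl member share one partner on the left-hand side, an alkyne in which C3 is the terminal carbon and C5 bears a methylene group attached to the carbonyl carbon of the dimethylamide group. The other partner on the left-hand side is in each case a diazo compound, a chain of C7, N1 and N4 with a formal positive charge on N1 and a formal negative charge on N4. The right-hand side of each reaction is one molecule without formal charges, holding a five-membered ring of C7, N1, N4, C3 and C5. Two bonds are new there: C7-C5 and N4-C3. The bond C7-N1 drops to a single bond, and C5-C3, a triple bond on the left-hand side, is a double bond on the right-hand side. The group that is changed stands on C7, an atom whose bonds change: the hydrogen member carries a hydrogen in that position, the ethyl member an ethyl group. It stands on C7 on the left-hand side, in the diazo compound, and on the right-hand side, where C7 is the ring carbon bonded to N1 and C5.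

Either member's reaction energy is a difference between the separate, relaxed molecules of the two sides: right-hand side less left-hand side; which member has the lower, that is the more negative, reaction energy is said only for differences above 1.0 kcal/mol; at neither level is a structure relaxed again: reactants and products stand as optimised at B3LYP-D3(BJ)/def2-SVP; neither the kind of energy nor the medium changes: each number is an electronic reaction energy in the gas phase.

Taken at B3LYP-D3(BJ)/def2-SVP, the reaction energy is -55.7 kcal/mol in the hydrogen member's case and -58.5 kcal/mol in the ethyl member's; the ethyl member's reaction energy is the lower of the two, by 2.8 kcal/mol.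

At ωB97M-V/def2-TZVP, -57.0 kcal/mol is computed as the reaction energy of the hydrogen member, -60.0 kcal/mol as that of the ethyl member; the two differ by 3.0 kcal/mol, with the ethyl member the lower.

The ethyl member's reaction energy less the hydrogen member's equals the energy of an exchange on paper, in which the ethyl member's reaction runs forwards and the hydrogen member's backwards.

From B3LYP-D3(BJ)/def2-SVP to ωB97M-V/def2-TZVP, -1.3 kcal/mol is the shift of the hydrogen member's reaction energy and -1.5 kcal/mol that of the ethyl member's; that takes the difference from -2.8 kcal/mol to -3.0 kcal/mol: a change of 0.2 kcal/mol.

For 566 counted pairs from 491 reactions of the class, signs aside, the median is 2.5 kcal/mol for a reaction energy's shift and 0.5 kcal/mol for a difference's change, and 1.4 kcal/mol bounds the change in eight pairs out of ten; ranking is possible at B3LYP-D3(BJ)/def2-SVP for 448 pairs: at ωB97M-V/def2-TZVP the ranking comes out the same in 405, opposite in 11, too close to call in 32; the pairs counted for the class include this pair.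

Looking ahead to the next pair of this class, carry the difference at B3LYP-D3(BJ)/def2-SVP over unchanged; eight times out of ten the difference at ωB97M-V/def2-TZVP lies within 1.4 kcal/mol of that; the lower member stays the lower in 405 of 448 pairs that can be ranked; a difference changes by 0.5 kcal/mol in the median, a reaction energy on its own shifts by 2.5 kcal/mol: at least twice as much; the counts compare one setting with the other and give no verdict on either level.

This pair: a change of 0.2 kcal/mol in the difference, within the 1.4 kcal/mol that covers eight pairs in ten; and the ethyl member keeps the lower reaction energy from B3LYP-D3(BJ)/def2-SVP to ωB97M-V/def2-TZVP.

How often such an estimate holds was counted on some computed cases of the class; for further cases it may hold less often.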